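`COC(=O)[C:4]1=[C:1](c2ccccc2F)[CH2:6][N:3]=[N:2][CH2:8]1`

The bonds to be broken are C6-N3 and C8-N2, in this reaction as drawn: `COC(=O)[C:4]1=[C:1](c2ccccc2F)[CH2:6][N:3]=[N:2][CH2:8]1>>COC(=O)[C:4]([C:1](c1ccccc1F)=[CH2:6])=[CH2:8].[N:3]#[N:2]`.

As drawn, from left to right, this step is a retro-Diels-Alder loss of dinitrogen from a 3,6-dihydropyridazine to a diene.

What is the starting molecule? Written plainly it is `COC(=O)C1=C(c2ccccc2F)CN=NC1`, a ring of six atoms that runs C4, C1, C6, N3, N2, C8 and back to C4. Two bonds of this ring are double as drawn, C1-C4 between two carbons and N2-N3 between the two nitrogens. The other four ring bonds are single.

Which bonds are lost? C6-N3 breaks and C8-N2 breaks. Each of them joins a methylene carbon of the ring to a ring nitrogen. These two are the only bonds that vanish as drawn, and no new bond closes between atoms that were apart.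

What becomes of the remaining bonds? All of them join atoms that are already bonded in the ring. C6-C1 rises to a double bond. C4-C8 rises to a double bond. C1-C4 drops to a single bond. N2-N3, double in the ring, is the triple bond of the small molecule that leaves.

What comes out? One molecule gives two. The diene `[CH2:8]=[C:4]([C:1](=[CH2:6])c1ccccc1F)C(=O)OC` is an open chain of C6, C1, C4 and C8, with C6 and C8 as its two methylene ends and C1 and C4 as its inner carbons. The other product, `[N:3]#[N:2]`, holds N2 and N3 and nothing else. Every atom of the ring stands in one of these two products, and the ring itself is gone.

What does this step bear at its reacting atoms? C1 carries a fluorophenyl group, whose fluorine stands on the phenyl carbon next to the one bonded to C1. C4 carries a methyl ester group, bonded through its carbonyl carbon. C6 and C8 each carry two hydrogens, and N2 and N3 carry no group at all. The two breaking bonds therefore differ as drawn: C6-N3 has the carbon with the fluorophenyl group next to C6, and C8-N2 has the carbon with the ester group next to C8.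

At B3LYP-D3(BJ)/def2-SVP in the gas phase: electronic energies, counted from the minimum at the reactant end of the path; a bond's progress is the share made of its change in Wiberg bond order between the path's two ends.

11.4 kcal/mol is the barrier, -30.7 kcal/mol the reaction energy.

At the saddle point C6-N3 measures 1.92 Å (bond order 0.53) and C8-N2 measures 1.78 Å (bond order 0.61).

At the saddle point the two breaking bonds have come 41% of their way on the mean; its class, 274 steps computed alike, has a median of 38%, with eight of ten from 35% to 41%: this step lies at the upper edge of that span, within a point of its end.

These steps split at their median reaction energy, -31.5 kcal/mol: the more downhill half has its saddle points at a median of 38%, the other half at 39%: within a point of each other: in this class the two halves do not part; this step is of the less downhill half.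

Three classes, computed alike and ordered by their median reaction energies, each with that median and, behind it, the median of how far the bonds have come at its saddle points: this step's own class, 274 steps: -31.5 kcal/mol, 38%; 97 steps of the kind a transfer of two hydrogens from an amine borane to a carbonyl group: -15.3 kcal/mol, 38%; 58 steps of the kind a 1,5-electrocyclisation of a vinyldiazo compound to a 3H-pyrazole: -2.4 kcal/mol, 41%.

Eight of ten or more of the steps of this step's class keep within 3 points of its median; allow for as much on a next step of the class. On the same geometries the more reliable ωB97M-V/def2-TZVP gives this step a reaction energy of -35.9 kcal/mol. At ωB97M-V/def2-TZVP the median reaction energy for this step's class would be about -36 kcal/mol in place of -31.5 kcal/mol. At ωB97M-V/def2-TZVP the median reaction energy for the 1,5-electrocyclisation of a vinyldiazo compound to a 3H-pyrazole would be about -9 kcal/mol in place of -2.4 kcal/mol.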